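The question: how high is the barrier of the step `C[Si](C)(C)C[N:4]=[N+:5]=[N-:3].O=C[CH:6]=[CH2:9]>>C[Si](C)(C)C[N:4]1[N:5]=[N:3][CH2:9][C@@H:6]1C=O`, and on what does that figure depend?

In the azide, N4 bears the trimethylsilylmethyl group and N3 is the free end of the nitrogen chain. In the alkene, C6 bears the aldehyde group and C9 is a methylene end. N4-C6 and N3-C9 form, so a ring of five atoms closes. C6-C9 drops to a single bond, and N4-N5 drops to a single bond. The step drawn here, read from left to right, is a 1,3-dipolar cycloaddition of an azide to an alkene. In the transition state treated here, the aldehyde's carbonyl group is s-trans to the reacting C6-C9 double bond.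

From the structures one would expect the aldehyde group to activate the alkene. The forecaster reasoned that the silyl-bearing group would release electrons and ease the addition. It expected a barrier typical of an azide meeting an activated alkene. The forecaster reasoned that two pi bonds would become two sigma bonds and that the azide would lose its delocalization. It expected an exothermic step.

For the energies, the level is ωB97M-V/def2-TZVP//B3LYP-D3(BJ)/def2-SVP in the gas phase, the energies are given in electronic energy and a barrier is counted from the separated molecules, unless something else is named. The calculation places the saddle point at a 16.1 kcal/mol barrier at ωB97M-V/def2-TZVP//B3LYP-D3(BJ)/def2-SVP in the gas phase, in electronic energy, above the separated molecules. The blind forecast of 20.0 kcal/mol for the barrier in electronic energy above the separated molecules at ωB97M-V/def2-TZVP//B3LYP-D3(BJ)/def2-SVP in the gas phase was 3.9 kcal/mol too high.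

The kind of energy comes next, one step at a time. The first step brings a 17.6 kcal/mol barrier at ωB97M-V/def2-TZVP//B3LYP-D3(BJ)/def2-SVP in the gas phase, in electronic energy with zero-point energy, above the separated molecules. Thermal terms then lead to a 16.7 kcal/mol barrier at ωB97M-V/def2-TZVP//B3LYP-D3(BJ)/def2-SVP in the gas phase, in enthalpy, above the separated molecules. The entropy term brings a 30.8 kcal/mol barrier at ωB97M-V/def2-TZVP//B3LYP-D3(BJ)/def2-SVP in the gas phase, in free energy (harmonic, 1 atm), above the separated molecules.

The treatment of low modes after Grimme gives each vibration an entropy between that of a harmonic oscillator and that of a free rotor, closer to the rotor the softer the vibration, while zero-point energy and enthalpy stay harmonic. This treatment gives a 31.2 kcal/mol barrier at ωB97M-V/def2-TZVP//B3LYP-D3(BJ)/def2-SVP in the gas phase, in free energy (low modes after Grimme, 1 atm), above the separated molecules. The standard state comes at the end of the series, with a 28.9 kcal/mol barrier at ωB97M-V/def2-TZVP//B3LYP-D3(BJ)/def2-SVP in the gas phase, in free energy (harmonic, 1 M), above the separated molecules and a 29.3 kcal/mol barrier at ωB97M-V/def2-TZVP//B3LYP-D3(BJ)/def2-SVP in the gas phase, in free energy (low modes after Grimme, 1 M), above the separated molecules.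

From where is the barrier counted? Two starting points are on offer: the separated molecules and the complex that they form. Counted from the complex of the two partners the barrier in electronic energy at B3LYP-D3(BJ)/def2-SVP in the gas phase is 7.2 kcal/mol higher than counted from the separated molecules. The depth of the complex is no sharp number here: in a double-zeta basis close partners borrow each other's basis functions, and that lowers both the complex and the transition state by a few kcal/mol against the separated molecules. The complex is the minimum at the reactant end of the path.

The calculation counts from it as well, with a 20.1 kcal/mol barrier at ωB97M-V/def2-TZVP//B3LYP-D3(BJ)/def2-SVP in the gas phase, in electronic energy, above the complex of the two partners. The same zero carries a 23.4 kcal/mol barrier at ωB97M-V/def2-TZVP//B3LYP-D3(BJ)/def2-SVP in the gas phase, in free energy (harmonic, 1 M), above the complex of the two partners.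

Where does the step lead? The path ends with a -26.3 kcal/mol reaction energy at ωB97M-V/def2-TZVP//B3LYP-D3(BJ)/def2-SVP in the gas phase, in electronic energy, between the minima at the two ends of the path. The same path shows a -19.4 kcal/mol reaction energy at B3LYP-D3(BJ)/def2-SVP in the gas phase, in electronic energy, between the minima at the two ends of the path. The step has a -30.3 kcal/mol reaction energy at ωB97M-V/def2-TZVP//B3LYP-D3(BJ)/def2-SVP in the gas phase, in electronic energy, between the separate, relaxed molecules of the two sides. The blind forecast of -24.0 kcal/mol for the reaction energy in electronic energy between the separate, relaxed molecules of the two sides at ωB97M-V/def2-TZVP//B3LYP-D3(BJ)/def2-SVP in the gas phase was 6.3 kcal/mol too high.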